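How high is the barrier of this step, when one saddle point can be quoted as several different numbers?

Let us go slowly, and start with what is drawn: `C=C[C:5]([CH:7]=[CH2:9])=[O:6].C/[CH:4]=[CH:3]\C>>C=C[C:5]1=[CH:7][CH2:9][C@@H:4](C)[C@@H:3](C)[O:6]1`. In the first molecule the carbonyl carbon C5 carries two vinyl groups. C7 and C9 belong to one of them, with C9 as its methylene end, and O6 is the carbonyl oxygen. In the second molecule C3 and C4 are joined by a cis double bond, and each bears one methyl group. Two bonds form, C9-C4 and O6-C3, and the product has a ring of six atoms. C5-O6, C9-C7 and C4-C3 drop to single bonds, and C7-C5 rises to a double bond. The second vinyl group stays on C5.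

The step drawn here, read from left to right, is a hetero-Diels-Alder reaction of a heterodiene with an alkene.

A forecaster looked at these structures before any calculation. The forecaster reasoned that the electron-poor carbonyl partner should pair well with the electron-rich alkene. It thought that closing a carbon-oxygen bond would be more demanding than closing a carbon-carbon bond. It expected the two methyl groups to add to that cost. It expected a barrier somewhat above that of an all-carbon case. The forecaster judged that trading two pi bonds for two sigma bonds should pay. It expected the lost conjugation of one vinyl group and the adjacent methyl groups to give some of that back. It expected a clearly favourable step, less so than an all-carbon parent.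

Now we need a convention: unless something else is named, barriers are counted from the separated molecules and given in electronic energy, in the gas phase, at ωB97M-V/def2-TZVP//B3LYP-D3(BJ)/def2-SVP. The calculation gives a 22.0 kcal/mol barrier in electronic energy above the separated molecules at ωB97M-V/def2-TZVP//B3LYP-D3(BJ)/def2-SVP in the gas phase. The blind forecast of 27.0 kcal/mol for the barrier in electronic energy above the separated molecules at ωB97M-V/def2-TZVP//B3LYP-D3(BJ)/def2-SVP in the gas phase came out 5.0 kcal/mol too high.

Next we go through the kinds of energy. With the zero-point term included, the climb comes out as a 23.9 kcal/mol barrier in electronic energy with zero-point energy above the separated molecules at ωB97M-V/def2-TZVP//B3LYP-D3(BJ)/def2-SVP in the gas phase. The enthalpy of activation is the enthalpy difference between the transition state and the starting point, which counts the electronic energy, the zero-point energy and the thermal energy of motion. For this step the enthalpy column holds a 22.8 kcal/mol barrier in enthalpy above the separated molecules at ωB97M-V/def2-TZVP//B3LYP-D3(BJ)/def2-SVP in the gas phase. Free energy brings us to a 36.7 kcal/mol barrier in free energy (harmonic, 1 atm) above the separated molecules at ωB97M-V/def2-TZVP//B3LYP-D3(BJ)/def2-SVP in the gas phase. The treatment of the low modes takes the figure to a 37.0 kcal/mol barrier in free energy (low modes after Grimme, 1 atm) above the separated molecules at ωB97M-V/def2-TZVP//B3LYP-D3(BJ)/def2-SVP in the gas phase. With the standard state changed as well, the barrier stands at a 35.1 kcal/mol barrier in free energy (low modes after Grimme, 1 M) above the separated molecules at ωB97M-V/def2-TZVP//B3LYP-D3(BJ)/def2-SVP in the gas phase.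

So far every count began at the separated molecules. A second count shows a 26.6 kcal/mol barrier in electronic energy above the complex of the two partners at ωB97M-V/def2-TZVP//B3LYP-D3(BJ)/def2-SVP in the gas phase. Free energy from the same complex gives a 30.1 kcal/mol barrier in free energy (low modes after Grimme, 1 M) above the complex of the two partners at ωB97M-V/def2-TZVP//B3LYP-D3(BJ)/def2-SVP in the gas phase.

Last comes where the step leads. The path has a reaction energy of -29.9 kcal/mol in electronic energy between the minima at the two ends of the path at ωB97M-V/def2-TZVP//B3LYP-D3(BJ)/def2-SVP in the gas phase. The geometry method has a reaction energy of -28.5 kcal/mol in electronic energy between the minima at the two ends of the path at B3LYP-D3(BJ)/def2-SVP in the gas phase. The two sides show a reaction energy of -34.5 kcal/mol in electronic energy between the separate, relaxed molecules of the two sides at ωB97M-V/def2-TZVP//B3LYP-D3(BJ)/def2-SVP in the gas phase. The blind forecast of -22.0 kcal/mol for the reaction energy in electronic energy between the separate, relaxed molecules of the two sides at ωB97M-V/def2-TZVP//B3LYP-D3(BJ)/def2-SVP in the gas phase came out 12.5 kcal/mol too high.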